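`[H]/[N:8]=[N:3]/[C:2](=C)[C:1](N)=O`

A: The ring in which the bonds change, at the saddle point, holds four atoms: C1, C2, N3 and N8. The step as drawn is `[H]/[N:8]=[N:3]/[C:2](=C)[C:1](N)=O>>C=[C:2]=[N:3][NH:8][C:1](N)=O`.

B: Take me through the structures. What is attached to what at the start?

A: C2 carries a methylene end and the amide carbon C1. C2 is also bonded to N3, and N3 is doubly bonded to N8, which bears a hydrogen.

B: And on the product side?

A: C1 is now bonded to N8, so C1-N8 forms and C1-C2 breaks. C2-N3 rises to a double bond, and N3-N8 drops to a single bond. The amide group passes from C2 to N8, and the hydrogen stays on N8.

B: Where was the geometry found?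

A: The saddle point and the minima on both sides were optimised at B3LYP-D3(BJ)/def2-SVP, in the gas phase. Each other level is a single point on those geometries.

B: Then the open questions. How high is this barrier at each level? What does going from one level to another do to it? What does the dispersion term do? And how do the two ends of the path stand to each other?

A: Start with the convention. What follows is electronic energy at B3LYP-D3(BJ)/def2-SVP in the gas phase wherever nothing else is named, with each barrier counted from the minimum at the reactant end of the path. Now the first shift: at B3LYP-D3(BJ)/def2-SVP, in electronic energy, the D3(BJ) dispersion term moves the barrier, counted from the minimum at the reactant end of the path, by 0.4 kcal/mol, which counts as about the same.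

B: And the remaining level?

A: Set against B3LYP-D3(BJ)/def2-SVP, ωB97M-V/def2-TZVP//B3LYP-D3(BJ)/def2-SVP raises the barrier, counted from the minimum at the reactant end of the path, by 1.5 kcal/mol, both in electronic energy in the gas phase.

B: Now the barriers themselves, in that order of levels.

A: The barrier in electronic energy above the minimum at the reactant end of the path in the gas phase, always with the saddle point and the minima on both sides as optimised at B3LYP-D3(BJ)/def2-SVP, comes to 66.6 kcal/mol at B3LYP-D3(BJ)/def2-SVP, 66.3 kcal/mol at B3LYP/def2-SVP and 68.2 kcal/mol at ωB97M-V/def2-TZVP.

B: What about the two ends of the path?

A: On the geometry's own level, the step carries a reaction energy in electronic energy between the minima at the two ends of the path at B3LYP-D3(BJ)/def2-SVP in the gas phase that comes to -0.2 kcal/mol.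

B: The next one?

A: Next comes a reaction energy in electronic energy between the minima at the two ends of the path at B3LYP/def2-SVP//B3LYP-D3(BJ)/def2-SVP in the gas phase that comes to -0.8 kcal/mol.

B: And the remaining one?

A: There the step carries a reaction energy in electronic energy between the minima at the two ends of the path at ωB97M-V/def2-TZVP//B3LYP-D3(BJ)/def2-SVP in the gas phase that comes to 2.1 kcal/mol.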